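Student: When this ring falls apart into two fragments, what happens to the two breaking bonds on the way, and where does the top of the climb lie?

Tutor: Begin with the ring of atoms in which the bonds change. In `C[C:2]1=[C:7](N)[N:5]=[N:3][CH2:6]1` it has five members: C2, C7, N5, N3 and C6. Walk round it. C2 carries a methyl group and is drawn with a double bond to C7. C7 carries the amino group and is joined to N5. N5 is drawn with a double bond to N3, N3 is joined to the methylene carbon C6, and C6 closes the ring back to C2.

Now look at the products, `[N-:5]=[N+:3]=[CH2:6]` and `C[C:2]#[C:7]N`. The atoms N5, N3 and C6 leave as one fragment, C2 and C7 with their substituents as the other. Two ring bonds have to go for that. C7-N5 breaks. C6-C2 breaks. Inside the fragments, C7-C2 rises to a triple bond and C6-N3 rises to a double bond as drawn. All five ring atoms take part, and they also make up the ring of the transition state.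

That leaves the open questions. How high is the climb? Where on the path does the transition state lie? Does the path have one stage or several? And where does each of the two breaking bonds reach the midpoint of its change?

Two conventions come in here. On the energies, energies are given in electronic energy at B3LYP-D3(BJ)/def2-SVP in the gas phase, unless something else is named, and a barrier is counted from the minimum at the reactant end of the path. On the bonds, by bond order is meant the Wiberg bond order in the IAO basis, by charge the IAO charge.

As for the form of the path, the path runs in one stage.

Now follow it from the reactant end, and keep your eye on the two ring bonds that must be given up, their lengths and their bond orders. The calculation finds that 49% into the stretch of the path in which the bonds change, the electronic energy at B3LYP-D3(BJ)/def2-SVP in the gas phase stands at 64.1 kcal/mol above the minimum at the reactant end of the path; C7-N5 is 2.12 Å long (bond order 0.51), C6-C2 is 1.98 Å long (0.64).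

How is each bond's own midpoint placed on the path? According to the calculation, C7-N5 reaches half of its change at 47% of the stretch of the path in which the bonds change, and C6-C2 reaches half of its change at 58% of that stretch.

Next, the saddle point itself. The calculation finds that the transition state lies at 72% of that stretch, and judged by how far the bond changes have come, the transition state is late.

How high is that saddle point? The calculation gives a barrier of 74.5 kcal/mol in electronic energy above the minimum at the reactant end of the path at B3LYP-D3(BJ)/def2-SVP in the gas phase. With energies taken on the same geometries, it gives a barrier of 80.1 kcal/mol in electronic energy above the minimum at the reactant end of the path at ωB97M-V/def2-TZVP//B3LYP-D3(BJ)/def2-SVP in the gas phase.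

What remains is the product end of the stretch. Look again at the same two distances between the fragments, at what is left of the bond orders, and at the energy there. In the calculation, 99% into the stretch of the path in which the bonds change, the electronic energy at B3LYP-D3(BJ)/def2-SVP in the gas phase stands at 66.9 kcal/mol above the minimum at the reactant end of the path; C7-N5 is 2.59 Å long (bond order 0.05), C6-C2 is 2.61 Å long (0.06).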